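The chloro member: `Cl[C:7]([CH:8]=[C:9]=[O:4])=[O:10].FC(F)(F)[C:1]#[CH:6]>>FC(F)(F)[c:1]1[c:9](=[O:4])[cH:8][c:7](Cl)[o:10][cH:6]1`. The methyl member: `C[C:7](=[O:10])[CH:8]=[C:9]=[O:4].FC(F)(F)[C:1]#[CH:6]>>C[c:7]1[o:10][cH:6][c:1](C(F)(F)F)[c:9](=[O:4])[cH:8]1`.

Read from left to right, both reactions drawn here are of one class: each is a [4+2] cycloaddition of an alpha-oxoketene with an alkyne to a 4H-pyran-4-one.

Both reactions start from one alkyne, which bears a trifluoromethyl group on C1 and a hydrogen on C6, and both engage the same four-atom stretch of the alpha-oxoketene: O10, C7, C8 and C9, with the ketene oxygen O4 on C9. Two bonds form, O10-C6 and C9-C1, and as drawn no bond breaks. Within the new ring, C7-C8 rises to a double bond, O10-C7 and C8-C9 each drop to a single bond, and the triple bond C6-C1 becomes a double bond.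

The one group that is changed stands on C7: a chlorine atom in the chloro member, a methyl group in the methyl member. C7 is an end of neither new bond; the group therefore stands on an atom directly next to O10, which does gain a bond.

Each product holds a six-membered ring with one oxygen atom in it. In that ring, O10 lies between C6 and C7, and C9 carries O4 as a ring carbonyl between C8 and C1.

The zero of both barriers is the separated molecules; which barrier is the lower is said only for gaps over 1.0 kcal/mol; both levels use one set of geometries, optimised at B3LYP-D3(BJ)/def2-SVP; all barriers here are electronic energies in the gas phase. For the chloro member the barrier at B3LYP/def2-SVP is 23.4 kcal/mol, for the methyl member it is 19.6 kcal/mol; the methyl member's is the lower by 3.8 kcal/mol. The chloro member comes to a barrier of 17.8 kcal/mol at B3LYP-D3(BJ)/def2-SVP, the methyl member to one of 13.8 kcal/mol: the methyl member has the lower barrier, by 4.0 kcal/mol. With the change of level the chloro member's barrier moves by -5.6 kcal/mol and the methyl member's by -5.8 kcal/mol; with its sign, as the methyl member's barrier less the chloro member's, the gap reads -3.8 kcal/mol and then -4.0 kcal/mol: a move of 0.2 kcal/mol. Among 299 counted pairs that 216 reactions of the class form, a gap moves by 0.3 kcal/mol in the median where a barrier moves by 5.7 kcal/mol (sizes alone), and by 0.6 kcal/mol or less in eight pairs of ten; the order that is called at B3LYP/def2-SVP, in 177 pairs, stands at B3LYP-D3(BJ)/def2-SVP in 172, is turned round in none and is too close to call in 5; this pair is among those counted. Turning to a further pair of the class, the gap at B3LYP/def2-SVP carries over to B3LYP-D3(BJ)/def2-SVP as it is, within 0.6 kcal/mol in eight cases of ten; a single barrier is another matter: its median move, 5.7 kcal/mol, is at least twice the gap's, 0.3 kcal/mol; these numbers are on the change of level alone, not on how true either level is. With 0.2 kcal/mol, the move of this pair's gap lies within the allowance of 0.6 kcal/mol; the pair's order holds: the methyl member has the lower barrier at B3LYP/def2-SVP and at B3LYP-D3(BJ)/def2-SVP.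

How often such an estimate holds was counted on some computed cases of the class; for further cases it may hold less often.

With the geometries unchanged, a better level, ωB97M-V/def2-TZVP, gives barriers of 24.9 kcal/mol for the chloro member and 21.4 kcal/mol for the methyl member.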